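`C[N+:6](=[CH2:1])[N-:4]C(=O)C(F)(F)F.CC(=O)O[CH:5]=[CH2:3]`

In the first reactant, N6 carries a methyl group and a double bond to the methylene carbon C1, and its neighbour N4 bears the negative charge and a trifluoroacetyl group. In the second reactant, C5 carries the acetoxy group and C3 is the bare methylene end of the double bond. The reaction as drawn is `C[N+:6](=[CH2:1])[N-:4]C(=O)C(F)(F)F.CC(=O)O[CH:5]=[CH2:3]>>CC(=O)O[C@H:5]1[CH2:1][N:6](C)[N:4](C(=O)C(F)(F)F)[CH2:3]1`. The step drawn here, read from left to right, is a 1,3-dipolar cycloaddition of an azomethine imine to an alkene. The new bond C1-C5 forms, and the new bond N4-C3 forms. C1-N6 drops to a single bond, and C5-C3 drops to a single bond. The product holds a five-membered ring with two adjacent nitrogen atoms.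

The forecaster reasoned that the trifluoroacetyl group delocalizes the negative charge on N4. That should leave the dipole stabilized and somewhat reluctant and should raise the barrier. The forecaster expected early bond formation to partly offset the lost entropy and lost conjugation. For the reaction energy, the forecaster reasoned that two pi bonds give way to two sigma bonds. The forecaster mistakenly took the conjugation between N4 and its carbonyl group to be lost, though it is only weakened in the product's neutral amide, and reasoned that this loss should pay back part of that gain and that the step should still run clearly downhill.

The setting, unless another is named: electronic energy, ωB97M-V/def2-TZVP//B3LYP-D3(BJ)/def2-SVP, the gas phase, with a barrier measured from the separated molecules. The calculation finds for the exo transition state a barrier that comes to 11.2 kcal/mol above the separated molecules, in electronic energy at ωB97M-V/def2-TZVP//B3LYP-D3(BJ)/def2-SVP in the gas phase. The blind forecast of 17.0 kcal/mol for the barrier in electronic energy above the separated molecules at ωB97M-V/def2-TZVP//B3LYP-D3(BJ)/def2-SVP in the gas phase proved 5.8 kcal/mol too high. The first correction to this bare value brings a barrier that comes to 12.5 kcal/mol above the separated molecules, in electronic energy with zero-point energy at ωB97M-V/def2-TZVP//B3LYP-D3(BJ)/def2-SVP in the gas phase. Next in line stands a barrier that comes to 11.9 kcal/mol above the separated molecules, in enthalpy at ωB97M-V/def2-TZVP//B3LYP-D3(BJ)/def2-SVP in the gas phase. The passage to free energy yields a barrier that comes to 26.1 kcal/mol above the separated molecules, in free energy (harmonic, 1 atm) at ωB97M-V/def2-TZVP//B3LYP-D3(BJ)/def2-SVP in the gas phase. A separate treatment of the low modes gives a barrier that comes to 27.0 kcal/mol above the separated molecules, in free energy (low modes after Grimme, 1 atm) at ωB97M-V/def2-TZVP//B3LYP-D3(BJ)/def2-SVP in the gas phase. The molar standard state, the one used for dissolved molecules, fixes the concentration of each species in place of its pressure. With that standard state the saddle point shows a barrier that comes to 24.2 kcal/mol above the separated molecules, in free energy (harmonic, 1 M) at ωB97M-V/def2-TZVP//B3LYP-D3(BJ)/def2-SVP in the gas phase. The low-mode treatment then gives a barrier that comes to 25.1 kcal/mol above the separated molecules, in free energy (low modes after Grimme, 1 M) at ωB97M-V/def2-TZVP//B3LYP-D3(BJ)/def2-SVP in the gas phase.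

The path delivers a -33.8 kcal/mol reaction energy between the minima at the two ends of the path, in electronic energy at ωB97M-V/def2-TZVP//B3LYP-D3(BJ)/def2-SVP in the gas phase. The same path also has a -29.2 kcal/mol reaction energy between the minima at the two ends of the path, in electronic energy at B3LYP-D3(BJ)/def2-SVP in the gas phase. The separated molecules show a -47.5 kcal/mol reaction energy between the separate, relaxed molecules of the two sides, in electronic energy at ωB97M-V/def2-TZVP//B3LYP-D3(BJ)/def2-SVP in the gas phase. The blind forecast of -27.0 kcal/mol for the reaction energy in electronic energy between the separate, relaxed molecules of the two sides at ωB97M-V/def2-TZVP//B3LYP-D3(BJ)/def2-SVP in the gas phase proved 20.5 kcal/mol too high.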